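`[CH:4]#[CH:5].c1cc(O[BH:7]Oc2ccoc2)co1`

Boron B7 in `c1cc(O[BH:7]Oc2ccoc2)co1` bears three atoms: the hydrogen H7 and two oxygens. Each of these oxygens links B7 to a furan ring, and it stands on a ring carbon one position removed from the ring oxygen. B7 has no fourth bond as drawn. In `[CH:4]#[CH:5]`, which is ethyne, C4 and C5 are joined by a triple bond. Each of the two carbons carries one hydrogen of its own and no other group.

The step as drawn is `[CH:4]#[CH:5].c1cc(O[BH:7]Oc2ccoc2)co1>>c1cc(O[B:7](Oc2ccoc2)[CH:4]=[CH2:5])co1`.

The step drawn here, read from left to right, is a hydroboration of an alkyne by a free monomeric borane, boron and hydrogen adding to one side over four centres.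

Which bonds change, and between which atoms? The drawing names three. C4-B7 forms, joining boron to one carbon of the alkyne. C5-H7 forms at the other carbon. B7-H7 breaks.

What is new in the product? In `[CH2:5]=[CH:4][B:7](Oc1ccoc1)Oc1ccoc1` boron is bonded to C4 in place of H7, and C4 and C5 are joined by a double bond. B7 now bears C4 and its two oxygens. C4 bears B7 and one hydrogen, and C5 bears two hydrogens, one of them the former H7.

One level throughout, B3LYP-D3(BJ)/def2-SVP, gas phase, geometries and harmonic frequencies included; in this class two molecules meet at the saddle point; each barrier is taken from the separated molecules.

The energy that vibrations keep at absolute zero, the zero-point energy, differs between starting point and saddle point: that difference is added to the electronic barrier.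

In electronic energy the barrier is 23.4 kcal/mol, with zero-point energy 24.0 kcal/mol: this step's correction comes to +0.6 kcal/mol.

76 of this class's steps give a median correction of +1.8 kcal/mol; their middle four fifths span +0.1 kcal/mol to +2.2 kcal/mol; the step told here lies inside that range.

A margin of 1.7 kcal/mol around the electronic barrier plus 1.8 kcal/mol took in at least four in five of these steps: keep it for a further step.

Applied here the rule yields 25.2 kcal/mol, the calculation 24.0 kcal/mol; that leaves 1.2 kcal/mol, which is inside the margin.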